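The 2-pyridyl member: `C[C@@H:4]1[CH:7]=[C:6](c2ccccn2)[CH2:8][S:9]1(=O)=O>>C/[CH:4]=[CH:7]/[C:6](c1ccccn1)=[CH2:8].O=[S:9]=O`

The trimethylsiloxy member: `C[Si](C)(C)O[C:6]1=[CH:7][C@@H:4](C)[S:9](=O)(=O)[CH2:8]1>>C[Si](C)(C)O[C:6](/[CH:7]=[CH:4]/C)=[CH2:8].O=[S:9]=O`

The two reactions drawn here belong to one class: read from left to right, each is a cheletropic loss of sulfur dioxide from a 3-sulfolene to a diene.

One group on one ring carbon separates the two starting materials: in the 2-pyridyl member, C6 carries a pyridine ring, joined through the carbon next to its nitrogen, and in the trimethylsiloxy member, C6 carries an oxygen bonded to a silicon with three methyl groups. The rest of the drawing is shared. Each reactant is a five-membered ring of one sulfur and four carbons. Going round it, the atoms are S9, C4, C7, C6 and C8. S9 bears two oxygens, C4 bears a methyl group and is a stereocentre, C8 is a methylene, and the ring's double bond joins C6 and C7. Reading left to right, C4-S9 and C8-S9 break, and no new link between separate atoms forms. C7-C6 drops to a single bond, while C4-C7 rises to a double bond and C6-C8 rises to a double bond. The changed group sits on C6, which is bonded to neither C4 nor S9. C6 stands directly next to C8, an atom whose bond to S9 breaks. The products are sulfur dioxide and an open-chain diene, its four carbons running C8, C6, C7, C4, with the changed group on C6, the methyl group on C4, and the double bond between C4 and C7 drawn trans.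

Electronic energy and the gas phase apply to every barrier here; at 1.0 kcal/mol or less a gap counts as too close to call; the zero of both barriers is the reactant at its lowest located minimum; the energies at both levels rest on the geometries optimised at B3LYP-D3(BJ)/def2-SVP. The 2-pyridyl member comes to a barrier of 31.7 kcal/mol at M06-2X/def2-TZVP, the trimethylsiloxy member to one of 27.6 kcal/mol; between the two lies a gap of 4.1 kcal/mol, the trimethylsiloxy member being the lower. At ωB97M-V/def2-TZVP, the 2-pyridyl member has a barrier of 33.6 kcal/mol and the trimethylsiloxy member one of 29.4 kcal/mol: the two lie 4.2 kcal/mol apart, and the trimethylsiloxy member has the lower barrier. Set against M06-2X/def2-TZVP, ωB97M-V/def2-TZVP moves the 2-pyridyl member's barrier by +1.9 kcal/mol and the trimethylsiloxy member's by +1.8 kcal/mol; with its sign, as the trimethylsiloxy member's barrier less the 2-pyridyl member's, the gap reads -4.1 kcal/mol and then -4.2 kcal/mol: a move of 0.1 kcal/mol. Among 438 counted pairs that 294 reactions of the class form, the sizes of the moves have these medians: 2.1 kcal/mol for a barrier, 0.2 kcal/mol for a gap; for eight of ten gaps the move is 0.4 kcal/mol or less; the order that is called at M06-2X/def2-TZVP, in 280 pairs, stands at ωB97M-V/def2-TZVP in 267, is turned round in none and is too close to call in 13; the count takes in this pair too. Should a further pair of this class come up, what the gap is at M06-2X/def2-TZVP serves as the estimate at ωB97M-V/def2-TZVP, and eight of ten stay within 0.4 kcal/mol of that; against a gap's 0.2 kcal/mol, a barrier's own median move is 2.1 kcal/mol: twice as much or more; the 0.4 kcal/mol comes from the spread of the gaps' moves and says nothing of the error of either level. With 0.1 kcal/mol, the move of this pair's gap lies within the allowance of 0.4 kcal/mol; the pair's order holds: the trimethylsiloxy member has the lower barrier at M06-2X/def2-TZVP and at ωB97M-V/def2-TZVP.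

How often such an estimate holds was counted on some computed cases of the class; for further cases it may hold less often.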